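Start with what is drawn in `CO[C@@:9]1(C[Si](C)(C)C)[CH:1]=[CH:6][C:7]1=O`. It is a four-membered ring of C7, C6, C1 and C9. C7 carries the ketone oxygen, C6 and C1 share the ring double bond and bear one hydrogen each, and C9 is the saturated ring carbon. Two different groups stand on C9: a methoxy group and a trimethylsilylmethyl group. So C9 has the carbonyl carbon C7 as one ring neighbour and the alkene carbon C1 as the other. With the labels on, the ring reads `CO[C@@:9]1(C[Si](C)(C)C)[CH:1]=[CH:6][C:7]1=O`.

Note to self: the ring opens at C7-C9. That bond breaks, C7-C6 rises to a double bond, C1-C9 rises to a double bond, and C6-C1 drops to a single bond. C7 ends as the ketene carbon, still holding its oxygen, and C9 ends as an alkene carbon with the same two groups on it. One bond breaks, none forms, and the ring is gone.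

The fork lies in the alkene between C9 and C1. Both paths make the same four bond changes, and they go by the geometry of that alkene. The E-alkene path ends at `CO/[C:9](=[CH:1]/[CH:6]=[C:7]=O)C[Si](C)(C)C`, with the methoxy group trans to C6. The Z-alkene path ends at `CO/[C:9](=[CH:1]\[CH:6]=[C:7]=O)C[Si](C)(C)C`, with the methoxy group cis to C6.

From the structures, the forecaster reasoned that the opening must turn the two groups on C9, one inward toward the ketene end and one outward. The forecaster reasoned that the methoxy group would turn outward on the E-alkene path and inward on the Z-alkene path, with the trimethylsilylmethyl group taking the other direction. The forecaster argued that a lone pair on the methoxy oxygen should mix with the antibonding orbital of the breaking bond when it turns outward. Inward turning should force filled orbitals against each other. The trimethylsilylmethyl group was thought to be far less sensitive to its direction. An inward position should cost that group only a small penalty beside the slim ketene end. The forecaster expected that the E-alkene path would have the lower barrier, and it guessed a definite size for the gap.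

Unless something else is named, an energy here is an electronic energy at ωB97M-V/def2-TZVP on geometries from B3LYP-D3(BJ)/def2-SVP in the gas phase, and a barrier is counted from the reactant at its lowest located minimum. Now the barriers. The blind forecast that the E-alkene path would have the lower barrier holds: the barrier in electronic energy above the reactant at its lowest located minimum at ωB97M-V/def2-TZVP//B3LYP-D3(BJ)/def2-SVP in the gas phase on the E-alkene path, 27.8 kcal/mol, is lower than that on the Z-alkene path, 34.7 kcal/mol. The blind forecast of 5.0 kcal/mol for the gap by which the E-alkene path would lie below the other, both barriers taken in electronic energy above the reactant at its lowest located minimum at ωB97M-V/def2-TZVP//B3LYP-D3(BJ)/def2-SVP in the gas phase, came out 1.9 kcal/mol too small, which counts as a hit.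

The E-alkene path is favoured over the Z-alkene path, of the paths computed: the barrier in electronic energy above the reactant at its lowest located minimum at ωB97M-V/def2-TZVP//B3LYP-D3(BJ)/def2-SVP in the gas phase of the E-alkene path lies 6.9 kcal/mol below that of the Z-alkene path.

What can be said of the two saddle points themselves? By bond order is meant the Wiberg bond order in the IAO basis, by charge the IAO charge, at B3LYP-D3(BJ)/def2-SVP. The transition state is central in both paths. For the breaking bond and its two end carbons, the two paths are about the same in the share of its change in bond order that C7-C9 has made, the charge on C7 and the charge on C9, all at the transition state.

Now the two products, each relaxed and apart from the reactant. The reaction energy in electronic energy between the separate, relaxed molecules of the two sides at ωB97M-V/def2-TZVP//B3LYP-D3(BJ)/def2-SVP in the gas phase on the Z-alkene path, -6.4 kcal/mol, and that on the E-alkene path, -6.7 kcal/mol, are about the same.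

One more pair of barriers remains, from the method that gave the geometries. The barrier in electronic energy above the reactant at its lowest located minimum at B3LYP-D3(BJ)/def2-SVP in the gas phase on the Z-alkene path, 29.7 kcal/mol, is higher than that on the E-alkene path, 24.4 kcal/mol.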